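Let us put the step on the board, `c1cc(S[C:8]([O:1][CH2:6][CH:3]=[CH2:7])=[S:2])ccn1>>c1cc(S[C:8](=[O:1])[S:2][CH2:7][CH:3]=[CH2:6])ccn1`, and start with the bonds: S2-C7 has to form and O1-C6 has to break. On the left, C8 carries O1, S2 and the sulfur on the pyridine ring. O1 holds the allyl chain through C6, and the chain runs from C6 over C3 to C7, the terminal carbon of the double bond. On the right, the chain hangs on S2 through C7, and C6 is the terminal carbon. The drawing asks for more than those two bonds. C8-O1 rises to a double bond and S2-C8 drops to a single bond. Along the chain, C6-C3 rises to a double bond and C3-C7 drops to a single bond. The sulfur on the pyridine ring stays on C8 on both sides.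

The step drawn here, read from left to right, is a concerted [3,3] rearrangement of an O-allylic thiono compound to the S-allylic thiolo compound.

At the saddle point the reacting atoms form a ring of six atoms, with the shape of a chair. That saddle point and the minima on both sides are optimised at B3LYP-D3(BJ)/def2-SVP, and the other levels we come to are single points on those geometries. What do we want to know? How high is the barrier at the geometry's own level, what is the reaction energy there, and how far does each number differ from level to level?

The setting, unless another is named: electronic energy, B3LYP-D3(BJ)/def2-SVP, the gas phase; a barrier is measured from the reactant at its lowest located minimum.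

For the climb to this saddle point, the calculation gives a barrier of 24.4 kcal/mol in electronic energy above the reactant at its lowest located minimum at B3LYP-D3(BJ)/def2-SVP in the gas phase. From reactant to product we write down a reaction energy in electronic energy between the reactant and the product, each at its lowest located minimum at B3LYP-D3(BJ)/def2-SVP in the gas phase that comes to -12.5 kcal/mol.

Now we leave the structures alone, keep the functional and take another basis set. What does the barrier come to with this basis set? We write a barrier of 22.7 kcal/mol in electronic energy above the reactant at its lowest located minimum at B3LYP-D3(BJ)/6-31G(d)//B3LYP-D3(BJ)/def2-SVP in the gas phase. Beside it goes a reaction energy in electronic energy between the reactant and the product, each at its lowest located minimum at B3LYP-D3(BJ)/6-31G(d)//B3LYP-D3(BJ)/def2-SVP in the gas phase that comes to -12.5 kcal/mol. As for the shift, in electronic energy in the gas phase, the change from B3LYP-D3(BJ)/def2-SVP to B3LYP-D3(BJ)/6-31G(d)//B3LYP-D3(BJ)/def2-SVP lowers the barrier, counted from the reactant at its lowest located minimum, by 1.7 kcal/mol.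

Next we hold that basis set and change the functional. How high is the barrier now? This column has a barrier of 29.8 kcal/mol in electronic energy above the reactant at its lowest located minimum at M06-2X/6-31G(d)//B3LYP-D3(BJ)/def2-SVP in the gas phase. For the step as a whole it has a reaction energy in electronic energy between the reactant and the product, each at its lowest located minimum at M06-2X/6-31G(d)//B3LYP-D3(BJ)/def2-SVP in the gas phase that comes to -10.8 kcal/mol. The shift reads like this on the board: in electronic energy in the gas phase, the change from B3LYP-D3(BJ)/def2-SVP to M06-2X/6-31G(d)//B3LYP-D3(BJ)/def2-SVP raises the barrier, counted from the reactant at its lowest located minimum, by 5.4 kcal/mol.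

The last column has a functional and a basis set of its own. Its barrier is entered as a barrier of 28.9 kcal/mol in electronic energy above the reactant at its lowest located minimum at ωB97X-D/6-311+G(d,p)//B3LYP-D3(BJ)/def2-SVP in the gas phase. Under it we enter a reaction energy in electronic energy between the reactant and the product, each at its lowest located minimum at ωB97X-D/6-311+G(d,p)//B3LYP-D3(BJ)/def2-SVP in the gas phase that comes to -13.7 kcal/mol. And for the shift, in electronic energy in the gas phase, the change from B3LYP-D3(BJ)/def2-SVP to ωB97X-D/6-311+G(d,p)//B3LYP-D3(BJ)/def2-SVP raises the barrier, counted from the reactant at its lowest located minimum, by 4.5 kcal/mol.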